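How many numbers can "the barrier" of this reaction be, and which one should I quote?

Let us start with the ring of six atoms in which the bonds change, and with the reaction as drawn: `COC/[CH:6]=[CH:9]/[CH:1]=[CH2:2].C1COC([CH:7]=[O:4])O1>>COC[C@H:6]1[CH:9]=[CH:1][CH2:2][O:4][C@H:7]1C1OCCO1`. Going round, that ring runs through C6, C9, C1, C2, O4 and C7, and the transition state is endo. The step drawn here, read from left to right, is a hetero-Diels-Alder reaction of a diene with a heterodienophile.

Now read the drawing bond by bond. Two bonds form. C6-C7 forms, joining an end of the diene to the carbonyl carbon. C2-O4 forms, joining the methylene end to the carbonyl oxygen. C7-O4 drops to a single bond, as do C6-C9 and C1-C2, and C9-C1 rises to a double bond.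

All of this passes through one saddle point. How high does it stand? And does the answer stay the same when the kind of energy changes? We begin by fixing what a plain energy means. Unless something else is named, an energy here is an electronic energy at ωB97M-V/def2-TZVP on geometries from B3LYP-D3(BJ)/def2-SVP in the gas phase and a barrier is counted from the separated molecules.

On that convention, the saddle point stands at a barrier of 19.6 kcal/mol above the separated molecules, in electronic energy at ωB97M-V/def2-TZVP//B3LYP-D3(BJ)/def2-SVP in the gas phase. That is your starting number, and each of the next ones belongs to the same saddle point and the same pair of molecules.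

The first move away from it brings a barrier of 22.1 kcal/mol above the separated molecules, in electronic energy with zero-point energy at ωB97M-V/def2-TZVP//B3LYP-D3(BJ)/def2-SVP in the gas phase. Next in line comes a barrier of 21.0 kcal/mol above the separated molecules, in enthalpy at ωB97M-V/def2-TZVP//B3LYP-D3(BJ)/def2-SVP in the gas phase.

What happens when we go over to free energy? The calculation places the step at a barrier of 36.3 kcal/mol above the separated molecules, in free energy (harmonic, 1 atm) at ωB97M-V/def2-TZVP//B3LYP-D3(BJ)/def2-SVP in the gas phase. A different treatment of the low modes then yields a barrier of 36.8 kcal/mol above the separated molecules, in free energy (low modes after Grimme, 1 atm) at ωB97M-V/def2-TZVP//B3LYP-D3(BJ)/def2-SVP in the gas phase.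

One choice remains, the standard state. The standard state of a free energy for dissolved species fixes the concentration at which every molecule is counted, a set number of moles per litre in place of a set pressure. With that choice, the step shows a barrier of 34.4 kcal/mol above the separated molecules, in free energy (harmonic, 1 M) at ωB97M-V/def2-TZVP//B3LYP-D3(BJ)/def2-SVP in the gas phase. The last entry in the series is a barrier of 34.9 kcal/mol above the separated molecules, in free energy (low modes after Grimme, 1 M) at ωB97M-V/def2-TZVP//B3LYP-D3(BJ)/def2-SVP in the gas phase.

Where does the step lead? The product holds a new ring of six atoms, with oxygen in it and one carbon-carbon double bond. The step has a -23.2 kcal/mol reaction energy between the minima at the two ends of the path, in electronic energy at ωB97M-V/def2-TZVP//B3LYP-D3(BJ)/def2-SVP in the gas phase. It also has a -20.9 kcal/mol reaction energy between the minima at the two ends of the path, in electronic energy at B3LYP-D3(BJ)/def2-SVP in the gas phase.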